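Student: How high is the barrier for this step, and how far does that number differ from one level of theory to another?

Tutor: Start with the bonds in the step as drawn, `O=C[C@:1]1([N+:6](=[O:8])[O-:4])CCCCC[CH2:5]1>>O=C[C:1]1=[CH:5]CCCCC1.[N:6](=[O:8])[OH:4]`. H5-O4 has to form, while H5-C5 and C1-N6 have to break. Now read the reactant slowly. It has a ring of seven carbon atoms. C1 carries both the formyl group and the nitro group, and C5, its neighbour in the ring, carries H5. Within the nitro group, N6 has the formal positive charge and O4 the formal negative charge. On the product side, C5-C1 rises to a double bond in the ring, and N6 departs with O4, O8 and H5 as a separate molecule.

As drawn, from left to right, this step is a five-centre loss of nitrous acid from a nitroalkane.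

The geometries come from one level: the saddle point and the minima on both sides were optimised at B3LYP-D3(BJ)/def2-SVP in the gas phase. The saddle point is s-cis, with the oxygen of the carbonyl group on C1 on the same side of that group's bond to C1 as the forming double bond C5-C1. Every other level is a single point on those geometries. Three questions are open. How high is the barrier at each level? What separates the two sides of the reaction? How far does each single point stand from the level of the geometries?

For what comes next, unless the sentence names something else, read every energy as electronic energy at B3LYP-D3(BJ)/def2-SVP in the gas phase and every barrier as measured from the reactant at its lowest located minimum. The calculation gives the step a barrier that comes to 38.7 kcal/mol above the reactant at its lowest located minimum, in electronic energy at B3LYP-D3(BJ)/def2-SVP in the gas phase. A first single point yields a barrier that comes to 45.1 kcal/mol above the reactant at its lowest located minimum, in electronic energy at M06-2X/def2-TZVP//B3LYP-D3(BJ)/def2-SVP in the gas phase. A second single point brings a barrier that comes to 44.8 kcal/mol above the reactant at its lowest located minimum, in electronic energy at ωB97X-D/def2-SVP//B3LYP-D3(BJ)/def2-SVP in the gas phase.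

Now the two sides of the reaction. Between the reactant and the two products lies a reaction energy of 16.2 kcal/mol between the separate, relaxed molecules of the two sides, in electronic energy at B3LYP-D3(BJ)/def2-SVP in the gas phase. The first single point yields a reaction energy of 12.1 kcal/mol between the separate, relaxed molecules of the two sides, in electronic energy at M06-2X/def2-TZVP//B3LYP-D3(BJ)/def2-SVP in the gas phase. The second brings a reaction energy of 19.1 kcal/mol between the separate, relaxed molecules of the two sides, in electronic energy at ωB97X-D/def2-SVP//B3LYP-D3(BJ)/def2-SVP in the gas phase.

That leaves the barrier shifts, taken in the same order. In electronic energy in the gas phase, the change from B3LYP-D3(BJ)/def2-SVP to M06-2X/def2-TZVP//B3LYP-D3(BJ)/def2-SVP raises the barrier, counted from the reactant at its lowest located minimum, by 6.4 kcal/mol. For the remaining level, in electronic energy in the gas phase, the change from B3LYP-D3(BJ)/def2-SVP to ωB97X-D/def2-SVP//B3LYP-D3(BJ)/def2-SVP raises the barrier, counted from the reactant at its lowest located minimum, by 6.1 kcal/mol.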